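`Fc1ccc([C:7]#[N+:6][CH2-:3])cc1.Fc1ccc([C:1]#[CH:2])cc1`

The molecule `Fc1ccc([C:7]#[N+:6][CH2-:3])cc1` is common to all six members and carries a 4-fluorophenyl ring on C7. Its nitrogen, N6, bears the formal positive charge and stands between C7 and C3, and C3 is a methylene end with the formal negative charge. The partner in every member is a terminal alkyne: C2 bears a hydrogen, and C1 bears the group that varies. For the 4-fluorophenyl member the reaction is drawn as `Fc1ccc([C:7]#[N+:6][CH2-:3])cc1.Fc1ccc([C:1]#[CH:2])cc1>>Fc1ccc([C:7]2=[N:6][CH2:3][C:1](c3ccc(F)cc3)=[CH:2]2)cc1`. C7-C2 forms and C3-C1 forms in the same step. The product, `Fc1ccc([C:1]2=[CH:2][C:7](c3ccc(F)cc3)=[N:6][CH2:3]2)cc1`, is a five-membered ring holding one nitrogen. As drawn, it has a double bond between C1 and C2 and another between C7 and N6, and C3 stands as a methylene group between N6 and C1.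

The variation therefore sits directly on an alkyne carbon, one bond from a bond that forms. Four members attach a ring through one of its carbons: the 4-fluorophenyl alkyne `[CH:2]#[C:1]c1ccc(F)cc1`, the 2-thienyl alkyne `[CH:2]#[C:1]c1cccs1`, the 3-pyridyl alkyne `[CH:2]#[C:1]c1cccnc1` and the 2-pyridyl alkyne `[CH:2]#[C:1]c1ccccn1`. Within this group the ring heteroatom changes its place. Sulfur in the 2-thienyl ring and nitrogen in the 2-pyridyl ring stand next to the ring carbon joined to C1, nitrogen in the 3-pyridyl ring stands one atom further round, and fluorine in the 4-fluorophenyl ring stands opposite that carbon. The isopropyl alkyne `[CH:2]#[C:1]C(C)C` attaches a saturated carbon to C1. The dimethoxyboryl alkyne `C#CB(OC)OC` attaches boron, which in turn carries two methoxy groups.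

From the structures the forecaster reasoned that the dipole would be a strongly nucleophilic partner with a high-lying filled orbital. It reasoned that the barrier would depend mainly on how low the empty orbital of the alkyne would lie and on how well the group on C1 could accept electron density. Conjugating groups that are electron-poor should lower the barrier, and electron-rich or merely inductive saturated groups should raise it. The forecaster thought that the empty orbital on boron would make the dimethoxyboryl alkyne the most activated and give it the lowest barrier. The 2-pyridyl ring should come next, with its nitrogen placed to take charge by direct conjugation from C1. The forecaster judged that the 3-pyridyl ring would activate somewhat less, since its nitrogen could not conjugate directly with the alkyne. The 4-fluorophenyl ring would be essentially a slightly electron-poor phenyl and would stand behind the pyridines. The forecaster argued that the electron-rich 2-thienyl ring would push density toward the reacting carbons and would sit above the 4-fluorophenyl case. The isopropyl group should offer no conjugation, should act as a mild inductive donor and should leave the alkyne with the highest barrier.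

Energies are given in electronic energy at ωB97M-V/def2-TZVP//B3LYP-D3(BJ)/def2-SVP in the gas phase and a barrier is counted from the separated molecules, unless something else is named. As to the sequence of the six barriers, the blind forecast that the barriers would rise in the order the dimethoxyboryl member, the 2-pyridyl member, the 3-pyridyl member, the 4-fluorophenyl member, the 2-thienyl member and the isopropyl member holds as far as the calculation tells them apart: in rising order of the barrier in electronic energy above the separated molecules at ωB97M-V/def2-TZVP//B3LYP-D3(BJ)/def2-SVP in the gas phase: the dimethoxyboryl member, 3.4 kcal/mol; the 2-pyridyl member, 5.9 kcal/mol; the 3-pyridyl member, 8.0 kcal/mol, and the 4-fluorophenyl member, 8.7 kcal/mol, and the 2-thienyl member, 8.8 kcal/mol, about the same; the isopropyl member, 10.0 kcal/mol. Across the members the calculation finds a range of 6.6 kcal/mol between the lowest and the highest value of the barrier in electronic energy above the separated molecules at ωB97M-V/def2-TZVP//B3LYP-D3(BJ)/def2-SVP in the gas phase in the series. Beside it stands a range of 7.6 kcal/mol between the lowest and the highest value of the barrier in electronic energy above the separated molecules at B3LYP-D3(BJ)/def2-SVP in the gas phase in the series.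

A first quantity to set beside the barrier is the reaction energy. For the six reactions, in rising order of the reaction energy in electronic energy between the separate, relaxed molecules of the two sides at ωB97M-V/def2-TZVP//B3LYP-D3(BJ)/def2-SVP in the gas phase: the 2-pyridyl member, -100.1 kcal/mol; the 2-thienyl member, -98.1 kcal/mol; the 3-pyridyl member, -96.8 kcal/mol, and the 4-fluorophenyl member, -96.7 kcal/mol, and the isopropyl member, -96.1 kcal/mol, about the same; the dimethoxyboryl member, -91.5 kcal/mol. Does the reaction energy go along with the barrier here?

Among the six members, in five of the ten pairs that differ in both, the lower barrier in electronic energy above the separated molecules at ωB97M-V/def2-TZVP//B3LYP-D3(BJ)/def2-SVP in the gas phase goes with the lower reaction energy between the separate, relaxed molecules of the two sides, in the other five with the higher: the two do not go one way together; in two further pairs the barrier differs though the reaction energy does not.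

Next come the distances at the transition state, beginning with C3-C1. For this bond, in rising order of the length of C3-C1 at the transition state: the isopropyl member, 2.50 Å; the 4-fluorophenyl member, 2.60 Å, and the 2-pyridyl member, 2.62 Å, and the 2-thienyl member, 2.62 Å, and the 3-pyridyl member, 2.63 Å, about the same; the dimethoxyboryl member, 2.75 Å. Does the C3-C1 distance at the transition state go along with the barrier?

Among the six members, in every pair that differs in both, the lower barrier in electronic energy above the separated molecules at ωB97M-V/def2-TZVP//B3LYP-D3(BJ)/def2-SVP in the gas phase goes with the longer C3-C1 distance at the transition state; in three further pairs the barrier differs though that distance does not.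

The other forming bond is C7-C2. The optimised structures give a C7-C2 distance of 2.36 Å at the transition state of the 4-fluorophenyl member, a C7-C2 distance of 2.35 Å at the transition state of the 2-thienyl member and a C7-C2 distance of 2.35 Å at the transition state of the 3-pyridyl member. Next to these stand a C7-C2 distance of 2.32 Å at the transition state of the dimethoxyboryl member, a C7-C2 distance of 2.36 Å at the transition state of the 2-pyridyl member and a C7-C2 distance of 2.45 Å at the transition state of the isopropyl member. Does the C7-C2 distance at the transition state go along with the barrier?

Among the six members, in every pair that differs in both, the lower barrier in electronic energy above the separated molecules at ωB97M-V/def2-TZVP//B3LYP-D3(BJ)/def2-SVP in the gas phase goes with the shorter C7-C2 distance at the transition state; in five further pairs the barrier differs though that distance does not.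

For what comes next, the bond orders are of Wiberg's kind, in the IAO basis, at B3LYP-D3(BJ)/def2-SVP. The transition state is early in all six members. For the bond changes themselves, on average the two forming bonds stand at 17% of their change in bond order at the transition state of the dimethoxyboryl member, and on average the two forming bonds stand at 19% of their change in bond order at the transition state of the isopropyl member. How evenly the two forming bonds change is given by the synchronicity, and the calculation finds a synchronicity of 0.87 at the transition state of the 4-fluorophenyl member, a synchronicity of 0.85 at the transition state of the 2-thienyl member and a synchronicity of 0.84 at the transition state of the 3-pyridyl member. The remaining members have a synchronicity of 0.72 at the transition state of the dimethoxyboryl member, a synchronicity of 0.80 at the transition state of the 2-pyridyl member and a synchronicity of 0.97 at the transition state of the isopropyl member. C3-C1 and C7-C2 are about equally far along at the transition state of the isopropyl member.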